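Two molecules are drawn, and the reacting atoms can be read off both. One is `[S-:7][N+:3]#[C:6]c1ccc(Cl)cc1`. A para-chlorophenyl group sits on C6, C6 is triply bonded to N3, and N3 is bonded to S7. N3 carries the formal positive charge and S7 the formal negative charge. The chain thus has a substituted end at C6 and a bare end at S7. The other molecule is `[CH:2]#[C:1]C1CC1`, a terminal alkyne. C1 bears the cyclopropyl ring and C2 bears a hydrogen atom. This alkyne, too, has one substituted end and one bare end.

The two ends of the chain must each find an alkyne carbon, and they can pair up in two ways. One way is `Clc1ccc([C:6]#[N+:3][S-:7])cc1.C1CC1[C:1]#[CH:2]>>Clc1ccc(-[c:6]2[n:3][s:7][c:1](C3CC3)[cH:2]2)cc1`. Here C6-C2 forms and S7-C1 forms, and the cyclopropyl ring ends up on the ring carbon bonded to sulfur in `Clc1ccc(-c2cc(C3CC3)sn2)cc1`. This is the substituted carbon at sulfur path. The other way is `Clc1ccc([C:6]#[N+:3][S-:7])cc1.C1CC1[C:1]#[CH:2]>>Clc1ccc(-[c:6]2[n:3][s:7][cH:2][c:1]2C2CC2)cc1`. Here C6-C1 forms and S7-C2 forms, and the cyclopropyl ring ends up on the ring carbon bonded to the carbon that carries the aryl group, in `Clc1ccc(-c2nscc2C2CC2)cc1`. This is the substituted carbon at carbon path.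

Two questions stand open. How far have the new bonds come at each transition state? And how high is each barrier?

Take the substituted carbon at sulfur path. The aryl-bearing C6 meets the hydrogen-bearing C2, while S7 meets the cyclopropyl-bearing C1. Bond orders are Wiberg bond orders in the IAO basis and charges are IAO charges, at B3LYP-D3(BJ)/def2-SVP. Here C6-C2 has covered 20% of the way to its product bond order at the transition state of the substituted carbon at sulfur path, and S7-C1 has covered 16% of the way to its product bond order.

The substituted carbon at carbon path pairs the atoms the other way round, with C6 meeting C1 and S7 meeting C2. There C6-C1 has covered 19% of the way to its product bond order at the transition state of the substituted carbon at carbon path, and S7-C2 has covered 21% of the way to its product bond order. Has one of these two bonds moved ahead of the other? At the transition state of the substituted carbon at carbon path, S7-C2 and C6-C1 are about equally far along. And where do these points lie along their paths? The transition state is early in both paths.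

Now the heights of these two points. What follows is electronic energy at ωB97M-V/def2-TZVP on geometries from B3LYP-D3(BJ)/def2-SVP in the gas phase wherever nothing else is named, with each barrier counted from the separated molecules. The two paths start from the same pair of molecules, and in the calculation the barrier in electronic energy above the separated molecules at ωB97M-V/def2-TZVP//B3LYP-D3(BJ)/def2-SVP in the gas phase on the substituted carbon at carbon path, 11.9 kcal/mol, and that on the substituted carbon at sulfur path, 11.5 kcal/mol, are about the same.

Does that gap separate the paths? The barrier in electronic energy above the separated molecules at ωB97M-V/def2-TZVP//B3LYP-D3(BJ)/def2-SVP in the gas phase of the substituted carbon at sulfur path and that of the substituted carbon at carbon path lie 0.4 kcal/mol apart, which counts as about the same. The substituted carbon at sulfur path and the substituted carbon at carbon path lie too close to name a winner.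

What do the two transition states look like side by side? Start at the aryl-bearing end of the chain: the charge on C6 at the transition state of the substituted carbon at carbon path, 0.10 e, and that at the transition state of the substituted carbon at sulfur path, 0.11 e, are about the same. Then comes the bare end, where the charge on S7 at the transition state of the substituted carbon at carbon path, 0.05 e, is more positive than that at the transition state of the substituted carbon at sulfur path, 0.01 e.

The alkyne carbons are next, C2 with its hydrogen and C1 with its cyclopropyl ring. The substituted carbon at sulfur path shows a charge of -0.27 e on C2 at the transition state of the substituted carbon at sulfur path beside a charge of 0.00 e on C1. The substituted carbon at carbon path shows a charge of -0.22 e on C2 at the transition state of the substituted carbon at carbon path beside a charge of -0.07 e on C1.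

Beyond the transition states, each path runs on to its own product, and the two products differ in where the cyclopropyl ring stands. How do the two reaction energies compare? The reaction energy in electronic energy between the separate, relaxed molecules of the two sides at ωB97M-V/def2-TZVP//B3LYP-D3(BJ)/def2-SVP in the gas phase on the substituted carbon at sulfur path, -87.2 kcal/mol, is lower than that on the substituted carbon at carbon path, -85.7 kcal/mol.

A question on the barriers is still open: what do they come to at the level of the geometries? The barrier in electronic energy above the separated molecules at B3LYP-D3(BJ)/def2-SVP in the gas phase on the substituted carbon at sulfur path, 7.2 kcal/mol, is lower than that on the substituted carbon at carbon path, 8.6 kcal/mol.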